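How far along its path does the saddle point of the step `CC(=O)OCc1ccc([CH2:3][c:1]2[n:2][o:8][c:4](=O)[o:5]2)cc1>>CC(=O)OCc1ccc([CH2:3][N:2]=[C:1]=[O:5])cc1.O=[C:4]=[O:8]` lie, and where does it stand among the steps of its class?

The bonds to be made and broken are these: C3-N2 forms, while C3-C1, N2-O8 and C4-O5 break. That makes one bond formed and three broken. The step drawn here, read from left to right, is a loss of carbon dioxide from a dioxazolone to an isocyanate (the Lossen type).

The reactant is `CC(=O)OCc1ccc([CH2:3][c:1]2[n:2][o:8][c:4](=O)[o:5]2)cc1`. Its dioxazolone is a ring of five atoms, which reads C1, N2, O8, C4, O5 and back to C1. C1 carries the side chain of the molecule, and that chain begins at the methylene carbon C3. C4 carries a carbonyl oxygen outside the ring, an atom without a label, and both ring oxygens, O8 and O5, are bonded to C4. N2 stands between C1 and O8 and bears no substituent. C3 has two hydrogens and is bonded on one side to C1 and on the other to a benzene ring. At the para position of that benzene ring stands a second methylene group, which carries the oxygen of an acetate ester. Neither the benzene ring nor the ester has a bond among those that change, and both appear as drawn in the product.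

Now read across the arrow. N2-O8 and C4-O5 break, so C4, O8 and the carbonyl oxygen come away as carbon dioxide, `O=[C:4]=[O:8]`, and O8-C4 rises to a double bond. C3-C1 breaks and C3-N2 forms, so the methylene carbon C3 changes its neighbour from C1 to N2. C1-O5 rises to a double bond. What remains is the isocyanate `CC(=O)OCc1ccc([CH2:3][N:2]=[C:1]=[O:5])cc1`, whose chain of atoms runs C3, N2, C1, O5, with the benzene ring still on C3. The question now concerns the four bonds that form or break, and how far each has come at the saddle point.

At B3LYP-D3(BJ)/def2-SVP in the gas phase: electronic energies, counted from the minimum at the reactant end of the path; a bond's progress is the share made of its change in Wiberg bond order between the path's two ends. The barrier comes to 37.5 kcal/mol, the reaction energy to -46.8 kcal/mol. The saddle point in numbers: C3-N2 2.23 Å (bond order 0.13), C3-C1 1.58 Å (bond order 0.80), N2-O8 1.93 Å (bond order 0.35) and C4-O5 2.16 Å (bond order 0.18). 45%: so far, on the mean, the four forming and breaking bonds have come at the saddle point; over 65 steps of the class, computed alike, the median is 45%, and the middle eight tenths run from 44% to 46%: this step lies at that median. These steps split at their median reaction energy, -46.0 kcal/mol: the more downhill half has its saddle points at a median of 45%, the other half at 46%: within a point of each other: in this class the two halves do not part; this step is of the more downhill half. Its class beside two others computed alike, in the order of their median reaction energies; each gives that median and the median of how far the bonds have come at the saddle points: this step's own class, 65 steps: -46.0 kcal/mol, 45%; 43 steps of the kind a 4 pi electrocyclic ring closure of a pentadienyl cation: -19.5 kcal/mol, 29%; 71 steps of the kind a 1,3-dipolar cycloaddition of nitrous oxide to an alkene: +0.9 kcal/mol, 42%. In this step's class the bonds have come within one point of the class's median in eight of ten or more of the steps: so much to allow for on a next step of the class. At the more reliable ωB97M-V/def2-TZVP the median reaction energy for the 1,3-dipolar cycloaddition of nitrous oxide to an alkene would be about -5 kcal/mol in place of +0.9 kcal/mol, so over half of the steps counted for it are downhill, not uphill.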